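How much does the barrier of this step depend on the level of theory?

Start with the bonds in `C/[N:9]=[C:4](/C)[C:8](O)=[CH2:1].O=[CH:5]O>>C[N:9]([C:5](=O)O)/[C:4](C)=[C:8](/O)[CH3:1]`: C1-H5 and N9-C5 form, and C5-H5 breaks. The drawn structures give the rest of the changes. N9-C4 drops to a single bond, C4-C8 rises to a double bond, and C1-C8 drops to a single bond. H5 leaves C5 for C1, the methylene end of `[CH2:1]=[C:8](O)/[C:4](C)=[N:9]\C`, and C5 keeps both its oxygens and ends up on N9.

At the saddle point of this step the reacting atoms form a ring of six atoms: C1, C8, C4, N9, C5 and H5. That saddle point and the minima on both sides were optimised at B3LYP-D3(BJ)/def2-SVP, and every other level here is a single point on those geometries. Two questions are open. How high is the barrier at the geometry's own level? And what do the other levels give for the same structures?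

Energies are given in electronic energy at B3LYP-D3(BJ)/def2-SVP in the gas phase, unless something else is named, and a barrier is counted from the separated molecules. For the structures as optimised, the calculation finds a barrier in electronic energy above the separated molecules at B3LYP-D3(BJ)/def2-SVP in the gas phase that comes to 42.6 kcal/mol. Take the dispersion term away, and those same geometries yield a barrier in electronic energy above the separated molecules at B3LYP/def2-SVP//B3LYP-D3(BJ)/def2-SVP in the gas phase that comes to 49.3 kcal/mol. A third level, applied on the same geometries, gives a barrier in electronic energy above the separated molecules at M06-2X/def2-TZVP//B3LYP-D3(BJ)/def2-SVP in the gas phase that comes to 51.0 kcal/mol.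

That leaves the differences between the levels, taken in the same order. What does the dispersion term contribute at the geometry's own level? At B3LYP-D3(BJ)/def2-SVP, in electronic energy, the D3(BJ) dispersion term lowers the barrier, counted from the separated molecules, by 6.7 kcal/mol. And what separates the third level from the geometry's own? In electronic energy in the gas phase, the change from B3LYP-D3(BJ)/def2-SVP to M06-2X/def2-TZVP//B3LYP-D3(BJ)/def2-SVP raises the barrier, counted from the separated molecules, by 8.4 kcal/mol.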